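I look at the reactant first: `[CH3:4][C:6]([NH2:1])(O)[CH:9]=O`. One carbon, C6, carries four groups: a hydroxyl group, an amino group, a methyl group and a formyl group. The formyl carbon is C9. The amino nitrogen is N1. The methyl carbon is C4. The heavy atoms that react are C6 and three of its neighbours.

I write out the first channel: `C[C:6](O)([CH:9]=O)[NH2:1]>>[H]/[N:1]=[C:6](/C)O.O=[CH2:9]`. Here H1 sits on N1. C9-H1 forms, N1-H1 breaks, C6-C9 breaks, and C6-N1 rises to a double bond. The product side holds `[H]/N=C(/C)O` and `C=O`.

Now the second channel: `N[C:6](O)([CH:9]=O)[CH3:4]>>N[C:6](O)=[CH2:4].O=[CH2:9]`. Here H4 sits on C4. C9-H4 forms, C4-H4 breaks, C6-C9 breaks, and C6-C4 rises to a double bond. The product side holds `C=C(N)O` and `C=O`.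

I compare the two. C6-C9 breaks in both, and C9 gains a hydrogen in both. The atom that gives up the hydrogen differs: N1 in channel 1, C4 in channel 2. Each transition state has a ring of four reacting atoms: C6, C9, the hydrogen and the atom that gives it up. I commit to that reading.

What would one expect from the structures alone? The forecaster reasoned that N1 would hold its hydrogen more loosely than a saturated carbon would. It thought that the lone pair on nitrogen could feed into the forming double bond to C6. The forecaster argued that the methyl carbon would have no lone pair to assist. It expected a strong methyl bond to H4 and a badly bent arrangement of C4, H4 and C9. The forecaster judged that the carbon-carbon double bond would be weaker than the carbon-nitrogen one. The forecaster expected that channel 1 would have the lower barrier, and it guessed a figure for the gap.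

I need a scale before any energy: unless something else is named, an energy here is an electronic energy at B3LYP-D3/TZVP in the gas phase, and a barrier is counted from the reactant as the data set optimised it on its own. The energies are the RGD1 data set's own, at B3LYP-D3/TZVP; the set assigned each saddle point to its reaction with a trained classifier and reports no path followed from any of them at a DFT level; bond orders and charges are ours, at B3LYP-D3(BJ)/def2-SVP on the data set's geometries. The blind forecast that channel 1 would have the lower barrier does not hold: the barrier in electronic energy at B3LYP-D3/TZVP in the gas phase (above the reactant as the data set optimised it on its own) on channel 1, 81.2 kcal/mol, is higher than that on channel 2, 71.8 kcal/mol. On the size of the gap: the blind forecast of 18.0 kcal/mol for the gap by which channel 1 would lie below the other, both barriers taken in electronic energy at B3LYP-D3/TZVP in the gas phase (above the reactant as the data set optimised it on its own), came out 27.4 kcal/mol too large.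

I put the two channels side by side: the barrier in electronic energy at B3LYP-D3/TZVP in the gas phase (above the reactant as the data set optimised it on its own) of channel 2 lies 9.4 kcal/mol below that of channel 1. No winner is named among these channels: the data set holds further channels from this reactant that are not told here.

Now I go to the saddle points. I fix one convention for them: by bond order is meant the Wiberg bond order in the IAO basis, by charge the IAO charge, at B3LYP-D3(BJ)/def2-SVP on the data set's geometries. I place each saddle point between its two sides: the transition state is central in both channels. I check the shared features next: the two channels are about the same in the mean share of their change in bond order that the three forming and breaking bonds have made, the charge on C6, the charge on C9 and the synchronicity, all at the transition state.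

I turn to each channel's own bonds. Take channel 1. C9-H1 is further along than C6-C9 at the transition state of channel 1, and at the transition state of channel 1, C6-C9 is less advanced than N1-H1. Channel 2 comes next. At the transition state of channel 2, C9-H4 is further along than C6-C9, and at the transition state of channel 2, C4-H4 is further along than C6-C9.

I look at the hydrogen that changes partners and at the atom that gives it up. Channel 1 shows a charge of 0.17 e on H1 at the transition state of channel 1 and a charge of -0.34 e on N1. Channel 2 shows a charge of 0.13 e on H4 at the transition state of channel 2 and a charge of -0.19 e on C4.

One question remains, and it concerns the product sides. The reaction energy in electronic energy at B3LYP-D3/TZVP in the gas phase (between the molecules of the two sides, each as the data set optimised it on its own) on channel 2, 25.5 kcal/mol, is higher than that on channel 1, 11.7 kcal/mol.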